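Every bond stays in place across this step: the five-membered ring with its sulfur and nitrogen, the fluorinated benzene ring, and the pyridine with its aryloxy arm and amine link all keep their connections. The molecule is `n1cccc(Nc2[n:9][c:3]([C:2](F)([F:4])F)[c:10](-[c:5]3[c:11](ccc[cH:1]3)[F:8])[s:6]2)c1Oc1c(C(C)(C)C)cccc1`, and the moving part is C10-C5, the bond from the five-membered ring to the fluorinated benzene ring. The motion is a rotation around the bond that joins two aromatic rings, through the flat form. Next to the axis, S6 is bare, C3 bears a trifluoromethyl group, C1 bears a hydrogen and C11 bears a fluorine. The source of both energies and geometries is OrbMol v2 (a neural network potential). Going through the plane brings C3 past C1 and S6 past C11. A second flat form, C3 beside C11, was left out.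

The forecaster reasoned that the wide outer angles of the five-membered ring splayed its substituents away from C10-C5, which eased crowding compared with a true biphenyl. The trifluoromethyl group on C3 still stood out as the main steric problem, and in the flat form under study its fluorines pressed against H1. The forecaster judged this the lesser of the flat arrangements, as the alternative set F8 against the trifluoromethyl group, which seemed worse both electrostatically and sterically. The contact between S6 and F8 looked slightly crowded, yet F8 lay roughly along the extension of the bond from the ring carbon between S6 and N9 through sulfur, where sulfur is electron-poor, and the forecaster took that contact as neutral to mildly attractive, softening the barrier a little. Conjugation gained in the plane seemed modest between an electron-poor ring and a fluorinated ring, and it offset only part of the strain, which the trifluoromethyl group could relieve only partly by rotating and bending in the plane. The forecaster therefore anticipated a clearly twisted minimum and a modest barrier through the plane, with the distant aryloxy pyridine amine part having little effect.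

The potential mimics ωB97M-V with def2-TZVPD. The twist about C10-C5 is about 55° at the outset, 0° at the top and about 55° at the finish. On the twist at the start the forecaster gave 50°, which is about 5° too narrow. The torsion C3-C10-C5-C11 measures 180° at the top. At the outset C10-C5 is 1.47 Å, at the top 1.48 Å, at the finish 1.47 Å. Where C3 passes C1, F4···H1 closes to 2.22 Å at the top. Where S6 passes C11, the nearest approach is S6···F8 at 2.60 Å. At the top the dihedral angle N9-C3-C2-F4 comes to -120°, and a turn about C3-C2 comes with the motion.

Barriers count from the starting form, as gas-phase electronic energy. End minus start comes to 0.0 kcal/mol, and the two count as level. The step requires a climb of 3.9 kcal/mol to the saddle point. The barrier comes from one starting conformer. The guess for the barrier, 4.0 kcal/mol, lay 0.1 kcal/mol too high.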